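Bonds to make and break in `c1cccc(-c2c(c([CH:10]=[O:2])cc(c2-c2ccccc2)C)C)c1.O=[C:11]([C@@H]1CCC[N:9]1/[CH:6]=[CH:4]\C)[OH:3]>>c1cc(ccc1)-c1c(c(C)c([C@H:10]([OH:2])[C@H:4](C)/[CH:6]=[N+:9]2/CCC[C@H]2[C:11](=O)[O-:3])cc1C)-c1ccccc1`: C10-C4 forms, O2-H3 forms, H3-O3 breaks. H3 sits on O3 of the carboxylic acid group in the reactants and on O2 in the product. Also readable off the drawing: C6-C4 becomes a single bond, N9-C6 turns into a double bond, and C10-O2 turns into a single bond. In the product N9 carries a positive charge and O3 a negative one, and C10 bears the new hydroxy group.

What happens here is an addition of a proline enamine to an aldehyde.

What I want pinned down: how high is the barrier of this one saddle point, what happens to that number when the kind of energy changes, and what does it do when the zero moves?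

Convention for these notes: the scale is gas-phase electronic energy, from the separated molecules, where nothing else is named. Behind both energies and geometries stands OrbMol v2, a neural network potential. The calculation yields a 7.0 kcal/mol barrier above the isolated molecules, in electronic energy. One starting conformer lies behind the barrier.

Next, the kind of energy. The free energy here uses Grimme's low-mode treatment: each vibration's entropy lies between that of a harmonic oscillator and that of a free rotor, and the softer the vibration, the closer to the rotor, while zero-point energy and enthalpy stay harmonic. On that switch, the barrier counted from the isolated molecules grows by 14.9 kcal/mol once free energy (low modes treated after Grimme, 298 K, 1 atm) replaces electronic energy. This gives a 21.9 kcal/mol barrier above the separate molecules, in free energy.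

Now the zero of the count. The substrate and the propanal proline enamine can be counted apart from each other, or as the bound pair they form. The electronic barrier is 10.2 kcal/mol higher from the two partners' complex than from the separate molecules. On that zero the saddle point has a 17.2 kcal/mol barrier above the partners' complex, in electronic energy. The free-energy counterpart is a 17.9 kcal/mol barrier above the two partners' complex, in free energy.

Last, where the step leads. This step has a reaction energy that comes to 4.6 kcal/mol between the two end minima (the zero here is the complex, not the separated molecules), in electronic energy. The potential approximates ωB97M-V with def2-TZVPD. The energy of the saddle point was lowered by three tenths of a kcal/mol, a shift fitted to DFT on steps of this kind.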